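In `COC(=O)[N-:8][N+:5](C)=[CH2:2]` the methylene carbon C2 is doubly bonded to N5, which carries a methyl group and a formal positive charge. The neighbouring N8 carries the formal negative charge and is bonded to the carbonyl carbon of a methyl ester group. The partner `C[CH:9]=[CH2:6]` is an alkene in which C9 bears a methyl group and C6 is an unsubstituted methylene end. The product `COC(=O)[N:8]1[N:5](C)[CH2:2][C@@H:9](C)[CH2:6]1` is a saturated five-membered ring made of N8, N5, C2, C9 and C6. Two new bonds are therefore required: C2-C9 forms, and N8-C6 forms. Within the ring, C2-N5 drops to a single bond and C9-C6 drops to a single bond, while both formal charges vanish. The methyl-bearing carbon C9 joins the carbon end of the three-atom unit, and C6 joins the nitrogen end. The saddle point located for this step has the exo shape, and its geometry, like those of the minima on both sides, was optimised at B3LYP-D3(BJ)/def2-SVP in the gas phase. How high is the barrier there, and how much energy does ring closure release? On the convention of the energies, what follows is electronic energy at B3LYP-D3(BJ)/def2-SVP in the gas phase wherever nothing else is named, with each barrier counted from the separated molecules. The optimisation level itself yields a barrier in electronic energy above the separated molecules at B3LYP-D3(BJ)/def2-SVP in the gas phase that comes to 2.6 kcal/mol. For the whole step the same level has a reaction energy of -49.7 kcal/mol in electronic energy between the separate, relaxed molecules of the two sides at B3LYP-D3(BJ)/def2-SVP in the gas phase. What do single points at other levels make of these geometries? Two other basis sets come next, with the exchange-correlation treatment kept. The Pople-type double-zeta set leads to a barrier in electronic energy above the separated molecules at B3LYP-D3(BJ)/6-31G(d)//B3LYP-D3(BJ)/def2-SVP in the gas phase that comes to 2.8 kcal/mol, and set against B3LYP-D3(BJ)/def2-SVP, B3LYP-D3(BJ)/6-31G(d)//B3LYP-D3(BJ)/def2-SVP moves the barrier, counted from the separated molecules, by 0.2 kcal/mol, which counts as about the same, both in electronic energy in the gas phase. Its counterpart for the whole step is a reaction energy of -49.2 kcal/mol in electronic energy between the separate, relaxed molecules of the two sides at B3LYP-D3(BJ)/6-31G(d)//B3LYP-D3(BJ)/def2-SVP in the gas phase. The triple-zeta set returns a barrier in electronic energy above the separated molecules at B3LYP-D3(BJ)/def2-TZVP//B3LYP-D3(BJ)/def2-SVP in the gas phase that comes to 6.8 kcal/mol; set against B3LYP-D3(BJ)/def2-SVP, B3LYP-D3(BJ)/def2-TZVP//B3LYP-D3(BJ)/def2-SVP raises the barrier, counted from the separated molecules, by 4.2 kcal/mol, both in electronic energy in the gas phase. Ring closure then comes out with a reaction energy of -41.3 kcal/mol in electronic energy between the separate, relaxed molecules of the two sides at B3LYP-D3(BJ)/def2-TZVP//B3LYP-D3(BJ)/def2-SVP in the gas phase. Two further levels remain. One keeps the basis set of the optimisation and finds a barrier in electronic energy above the separated molecules at PBE0-D3(BJ)/def2-SVP//B3LYP-D3(BJ)/def2-SVP in the gas phase that comes to 1.4 kcal/mol; set against B3LYP-D3(BJ)/def2-SVP, PBE0-D3(BJ)/def2-SVP//B3LYP-D3(BJ)/def2-SVP lowers the barrier, counted from the separated molecules, by 1.2 kcal/mol, both in electronic energy in the gas phase. Alongside it stands a reaction energy of -59.0 kcal/mol in electronic energy between the separate, relaxed molecules of the two sides at PBE0-D3(BJ)/def2-SVP//B3LYP-D3(BJ)/def2-SVP in the gas phase. The remaining single point produces a barrier in electronic energy above the separated molecules at M06-2X/6-311+G(d,p)//B3LYP-D3(BJ)/def2-SVP in the gas phase that comes to 6.4 kcal/mol, paired with a reaction energy of -51.3 kcal/mol in electronic energy between the separate, relaxed molecules of the two sides at M06-2X/6-311+G(d,p)//B3LYP-D3(BJ)/def2-SVP in the gas phase. As for its distance from the optimisation level, set against B3LYP-D3(BJ)/def2-SVP, M06-2X/6-311+G(d,p)//B3LYP-D3(BJ)/def2-SVP raises the barrier, counted from the separated molecules, by 3.8 kcal/mol, both in electronic energy in the gas phase.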